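`COC(=O)c1ccc(/[CH:7]=[CH:1]\[O:9][CH2:8][C:5]#[CH:2])cc1`

The first thought on seeing the structures goes to the six atoms C7, C1, O9, C8, C5 and C2 in this drawing: `COC(=O)c1ccc(/[CH:7]=[CH:1]\[O:9][CH2:8][C:5]#[CH:2])cc1>>COC(=O)c1ccc([C@H:7]([CH:2]=[C:5]=[CH2:8])[CH:1]=[O:9])cc1`. As drawn, from left to right, this step is a propargyl Claisen-type [3,3]-sigmatropic rearrangement to an allene. On the left, C7 and C1 share a double bond, C1 is bonded to O9, O9 to the methylene carbon C8, and C8 to C5, which shares a triple bond with the terminal carbon C2. The aryl ring on C7 bears a methyl ester group in the para position. On the right, C7 carries a hydrogen, the aryl ring, the aldehyde carbon C1 and the allene carbon C2, and the atoms C2, C5 and C8 make up the allene. C7-C2 forms and O9-C8 breaks. C1-O9 rises to a double bond and C7-C1 drops to a single bond. The triple bond C5-C2 becomes a double bond, and C8-C5 gains double-bond character. At the transition state the reacting atoms form a ring of six atoms.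

The forecaster reasoned that the conjugation of the aryl ring with the enol ether double bond would be partly lost as C7 pyramidalised. It reasoned that this loss would raise the barrier relative to a bare vinyl ether. The ester group was thought to lower the electron density at C7, which would be mildly unfavourable for the new bond. The same group was thought to stabilise negative character at the oxygen end. The forecaster judged that these two effects would largely cancel. It concluded that the step would need the barrier of an unactivated rearrangement driven by heat. The terminal alkyne was thought to make the forming bond looser than in an allyl case, since the linear alkyne would have to bend toward the allene geometry. At the saddle point O9-C8 was expected to be partly stretched, while C7-C2 was expected to remain long. The forecaster assumed that bond breaking and bond making would have come about equally far. It concluded that the transition state would be central. The loss of aryl conjugation should push it neither clearly earlier nor later.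

The energies come next. The level is ωB97M-V/def2-TZVP//B3LYP-D3(BJ)/def2-SVP in the gas phase and the energies are given in electronic energy, unless something else is named; a barrier is counted from the reactant at its lowest located minimum. The drawn step has a reaction energy of -19.4 kcal/mol in electronic energy between the separate, relaxed molecules of the two sides at ωB97M-V/def2-TZVP//B3LYP-D3(BJ)/def2-SVP in the gas phase. Going from the gas phase to the SMD (solvation model based on density) continuum model of toluene at B3LYP-D3(BJ)/def2-SVP, in electronic energy, moves the barrier, counted from the reactant at its lowest located minimum, by 0.3 kcal/mol, which counts as about the same. Going from the gas phase to the SMD (solvation model based on density) continuum model of acetonitrile at B3LYP-D3(BJ)/def2-SVP, in electronic energy, moves the barrier, counted from the reactant at its lowest located minimum, by 0.7 kcal/mol, which counts as about the same. Five methods then price the same three geometries. With the saddle point and the minima on both sides kept as optimised at B3LYP-D3(BJ)/def2-SVP, the barrier in electronic energy above the reactant at its lowest located minimum in the gas phase comes to 27.9 kcal/mol at B3LYP-D3(BJ)/def2-SVP, 33.7 kcal/mol at M06-2X/6-31G(d), 34.9 kcal/mol at M06-2X/def2-TZVP, 34.8 kcal/mol at ωB97X-D/def2-SVP and 33.4 kcal/mol at ωB97M-V/def2-TZVP. The blind forecast of 30.0 kcal/mol for the barrier in electronic energy above the reactant at its lowest located minimum at ωB97M-V/def2-TZVP//B3LYP-D3(BJ)/def2-SVP in the gas phase came out 3.4 kcal/mol too low.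

The geometry of the saddle point is the next question. This structure has a single imaginary frequency of 413i cm-1. The path has a single stage. The optimised structure has C7-C2 at 2.35 Å at the transition state. The forecast of 2.25 Å for C7-C2 came out 0.10 Å too short, which counts as a hit. The finished bond has C7-C2 at 1.52 Å at the product end of the path. The carbon-oxygen bond begins with O9-C8 at 1.42 Å at the reactant end of the path and reaches O9-C8 at 1.92 Å at the transition state. The forecast of 1.95 Å for O9-C8 came out 0.03 Å too long, which counts as a hit.

Distances alone leave open how far each bond has changed, and for that question by bond order is meant the Wiberg bond order in the IAO basis, by charge the IAO charge, at B3LYP-D3(BJ)/def2-SVP. The saddle point carries a C7-C2 bond order of 0.25 at the transition state and an O9-C8 bond order of 0.43. Around the ring it has a C1-O9 bond order of 1.40, a C8-C5 bond order of 1.40 and a C7-C1 bond order of 1.44. The former triple bond stands at a C5-C2 bond order of 2.48. The methylene carbon carries a charge of -0.05 e on C8 at the reactant end of the path and then a charge of -0.14 e on C8 at the transition state. The alkyne terminus carries a charge of -0.20 e on C2 at the reactant end of the path and then a charge of -0.16 e on C2 at the transition state. C7-C2 makes up 49% of the stretching of the two forming and breaking bonds in the imaginary mode, and O9-C8 makes up 51% of the stretching of the two forming and breaking bonds in the imaginary mode. Along the path O9-C8 changes before C7-C2, and at the transition state, O9-C8 is further along than C7-C2. C7-C2 stands at 26% of its change in bond order at the transition state, and O9-C8 stands at 54% of its change in bond order. Bond breaking is thus further ahead of bond making than the forecaster assumed. The step has a synchronicity of 0.65 at the transition state. The two forming and breaking bonds have made 40% of their change in bond order on average at the transition state. The blind forecast that the transition state would be central does not hold: the saddle point is early.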